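Faced with `C/[CH:7]=[CH:2]/[CH:9]=[CH2:3].CCOC[CH:4]=[O:1]>>CCOC[C@@H:4]1[CH2:3][CH:9]=[CH:2][C@@H:7](C)[O:1]1`, the forecaster thought first of two molecules that are electronically unequal. The step drawn here, read from left to right, is a hetero-Diels-Alder reaction of a diene with a heterodienophile. Let us fix the names on the board before anything else: partner A is `[CH2:3]=[CH:9]/[CH:2]=[CH:7]/C`, which bears C2, C3, C7 and C9, and partner B is `CCOC[CH:4]=[O:1]`, which bears O1 and C4.

We read the drawing slowly, atom by atom. C3 is the unsubstituted methylene end of the diene, and C7 at the other end carries the methyl group. C2 and C9 stand between them. In partner B, C4 is the carbonyl carbon and bears the ethoxymethyl group, and O1 is the carbonyl oxygen. Two bonds form, C3-C4 and C7-O1, and a six-membered ring closes. C9-C2 rises to a double bond, C3-C9 and C2-C7 each drop to a single bond, and C4-O1 drops to a single bond.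

Now we follow the line of thought that came from the structures alone. The forecaster reasoned that C4 should be the electrophilic end of the carbonyl. It thought that C3 should be the exposed nucleophilic end of the diene. From those two thoughts one would expect C3-C4 to be the shorter forming bond at the transition state. C7-O1 was expected to trail, and the oxygen lone pairs should only begin to engage C7. The forecaster assumed that the ethoxymethyl group would do little to activate the carbonyl. It concluded that neither partner was activated, and it expected a demanding electronic barrier. The forecaster pictured one bond partly formed and the other hardly begun, and it judged the transition state central.

We turn to the optimised saddle point and take the items one at a time, keeping the drawing in view. How long is the new carbon-carbon contact at the top of the path? The structure has C3-C4 at 2.01 Å at the transition state. The forecast of 2.05 Å for C3-C4 turned out 0.04 Å too long, which counts as a hit. On the oxygen side the same structure has C7-O1 at 2.10 Å. The forecast of 2.45 Å for C7-O1 turned out 0.35 Å too long. For a yardstick we look at the product, with C3-C4 at 1.53 Å at the product end of the path and C7-O1 at 1.42 Å.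

Next to the lengths we want the bonding, and the charges are IAO charges and the bond orders are of Wiberg's kind, in the IAO basis, at B3LYP-D3(BJ)/def2-SVP. At the saddle point the two forming bonds show a C3-C4 bond order of 0.49 at the transition state and a C7-O1 bond order of 0.30. The diene carbons of partner A show a C9-C2 bond order of 1.42, a C3-C9 bond order of 1.41 and a C2-C7 bond order of 1.45. The carbonyl of partner B shows a C4-O1 bond order of 1.44. Set against the two ends of the path, C3-C4 stands at 49% of its change in bond order, and C7-O1 stands at 32% of its change in bond order. On average the two forming bonds stand at 41% of their change in bond order. The motion across the saddle gives us a second view of the same two bonds. The saddle point has a single imaginary frequency of 528i cm-1. Of the stretching of the two forming bonds in the imaginary mode, C3-C4 makes up 75%. Where along the path does all this place the saddle point? The blind forecast that the transition state would be central holds: the saddle point is central. Along the path the bonds change in one stage.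

Now we follow the electrons between the two molecules. Partner A has given up 0.24 e of charge at the transition state, and partner B has taken up 0.24 e of charge at the transition state. We can watch this on single atoms as well. At the carbonyl carbon we set 0.25 e on C4 at the reactant end of the path beside 0.15 e on C4 at the transition state. At the oxygen the pair is -0.38 e on O1 at the reactant end of the path and -0.48 e on O1 at the transition state. At the methyl-bearing carbon we have -0.10 e on C7 at the reactant end of the path and 0.03 e on C7 at the transition state. At the methylene end we have -0.30 e on C3 at the reactant end of the path and -0.30 e on C3 at the transition state.

That brings us to the energies, and one convention serves for them: unless the sentence names something else, read every energy as electronic energy at ωB97M-V/def2-TZVP on geometries from B3LYP-D3(BJ)/def2-SVP in the gas phase and every barrier as measured from the separated molecules. This step's numbers are for its exo transition state, which lies above the endo one. Bending the two molecules into their saddle-point shapes has a price. For partner A the bill is an electronic distortion energy of partner A of 24.5 kcal/mol at B3LYP-D3(BJ)/def2-SVP in the gas phase. For partner B it is an electronic distortion energy of partner B of 16.8 kcal/mol at B3LYP-D3(BJ)/def2-SVP in the gas phase. Against these stands an electronic interaction energy of -25.7 kcal/mol between the two distorted partners at the transition state at B3LYP-D3(BJ)/def2-SVP in the gas phase. Between the two ends of the step lies a reaction energy of -27.3 kcal/mol at ωB97M-V/def2-TZVP//B3LYP-D3(BJ)/def2-SVP in the gas phase, in electronic energy, between the separate, relaxed molecules of the two sides. What remains on the board is the height of the climb itself, method by method. On the geometries optimised at B3LYP-D3(BJ)/def2-SVP, the saddle point's and those of the minima on both sides, the barrier in electronic energy above the separated molecules in the gas phase comes to 15.7 kcal/mol at B3LYP-D3(BJ)/def2-SVP, 24.4 kcal/mol at B3LYP/6-31G(d), 18.1 kcal/mol at M06-2X/6-31G(d), 24.1 kcal/mol at ωB97X-D/def2-TZVP and 22.5 kcal/mol at ωB97M-V/def2-TZVP. The blind forecast of 28.0 kcal/mol for the barrier in electronic energy above the separated molecules at ωB97M-V/def2-TZVP//B3LYP-D3(BJ)/def2-SVP in the gas phase turned out 5.5 kcal/mol too high.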